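`C[c:11]1[n:2][n:4][cH:5][n:8][n:9]1.C1CC1[CH:10]=[CH2:3]>>C[C@@:11]12[N:2]=[N:4][C@@H:5]([N:8]=[N:9]1)[CH2:3][C@H:10]2C1CC1`

`C[c:11]1[n:2][n:4][cH:5][n:8][n:9]1.C[CH:10]=[CH2:3]>>C[C@:11]12[N:2]=[N:4][C@H:5]([N:8]=[N:9]1)[CH2:3][C@@H:10]2C`

The two reactions drawn here belong to one class: read from left to right, each is a Diels-Alder reaction of an azine with an alkene or allene.

The single change between the two structures is the group on C10: a cyclopropyl group in the cyclopropyl member, a methyl group in the methyl member. The azine is the same in both members, a methyltetrazine: a six-membered ring of two carbons, C11 and C5, and four nitrogens, which stand in two adjacent pairs, N2 and N4, N8 and N9. C11 carries a methyl group and C5 a hydrogen. The alkene is vinylcyclopropane in the cyclopropyl member and propene in the methyl member; in each, C10 is the substituted alkene carbon and C3 the methylene end. Two bonds form, C11-C10 and C5-C3, and no bond breaks as drawn. C10-C3 drops to a single bond, as do C11-N2, C11-N9, N4-C5 and N8-C5, while N2-N4 and N9-N8 each rise to a double bond. The varied group sits directly on C10, an atom that takes a new bond. The three-membered ring of the cyclopropyl group stays intact in the product as drawn. Each product is a bicycle in which C11 and C5 are the bridgeheads, linked by three two-atom bridges: N2-N4, N9-N8 and C10-C3.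

A barrier means, for both members, the height above the separated molecules; two barriers that lie 1.0 kcal/mol or less apart count as too close to call; the barriers are given in electronic energy, in the gas phase; the energies at both levels rest on the geometries optimised at B3LYP-D3(BJ)/def2-SVP. At B3LYP/def2-SVP, the cyclopropyl member has a barrier of 20.3 kcal/mol and the methyl member one of 19.1 kcal/mol; between the two lies a gap of 1.2 kcal/mol, the methyl member being the lower. At B3LYP-D3(BJ)/def2-SVP the barrier is 10.0 kcal/mol for the cyclopropyl member and 9.7 kcal/mol for the methyl member: 0.3 kcal/mol apart, and so too close to call. The change from B3LYP/def2-SVP to B3LYP-D3(BJ)/def2-SVP moves the cyclopropyl member's barrier by -10.3 kcal/mol and the methyl member's by -9.4 kcal/mol: the gap (the methyl member's barrier less the cyclopropyl member's) goes from -1.2 kcal/mol to -0.3 kcal/mol and so moves by 0.9 kcal/mol. With 319 pairs of 277 reactions of this class counted, the sizes of the moves have these medians: 10.9 kcal/mol for a barrier, 0.9 kcal/mol for a gap; for eight of ten gaps the move is 2.1 kcal/mol or less; where the gap is called at B3LYP/def2-SVP, in 210 pairs, the order holds at B3LYP-D3(BJ)/def2-SVP in 143, turns in 3 and is too close to call in 64; this pair is among those counted. When a further pair of the class is taken up, the gap at B3LYP-D3(BJ)/def2-SVP is estimated as the gap at B3LYP/def2-SVP, plus or minus 2.1 kcal/mol in eight cases of ten; against a gap's 0.9 kcal/mol, a barrier's own median move is 10.9 kcal/mol: twice as much or more; these numbers are on the change of level alone, not on how true either level is. For this pair the gap's move is 0.9 kcal/mol: within the 2.1 kcal/mol that covers eight cases of ten; the methyl member has the lower barrier at B3LYP/def2-SVP; at B3LYP-D3(BJ)/def2-SVP the two are too close to call.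

How often such an estimate holds was counted on some computed cases of the class; for further cases it may hold less often.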